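The starting material, `CO[C:5]1=[CH:8][C@:9](C)([C:3](C)=O)[CH:2]=[CH:7]1`, is a five-membered carbon ring with two double bonds. C9 is the quaternary ring carbon: it carries a methyl group and an acetyl group, and the acetyl group is attached through its carbonyl carbon, C3. The methoxy group stands on C5. Two ring carbons flank C9. One is C8, which is also bonded to C5. The other is C2, which is bonded to C7, and C7 is bonded in turn to C5. Read off the drawing, C8 sits right beside the methoxy-bearing carbon, while C2 sits one ring atom away from it.

The acetyl group can leave C9 for either neighbour, and C3-C9 breaks on both routes. The shift to the remote carbon is drawn as `CO[C:5]1=[CH:8][C@:9](C)([C:3](C)=O)[CH:2]=[CH:7]1>>CO[C:5]1=[CH:7][C@@H:2]([C:3](C)=O)[C:9](C)=[CH:8]1`. There C3-C2 forms, C9-C8 and C7-C5 rise to double bonds, and C2-C7 and C5-C8 drop to single bonds. The shift towards the group is drawn as `CO[C:5]1=[CH:8][C@:9](C)([C:3](C)=O)[CH:2]=[CH:7]1>>CO[C:5]1=[CH:7][CH:2]=[C:9](C)[C@H:8]1[C:3](C)=O`. There C3-C8 forms, C9-C2 and C5-C7 rise to double bonds, and C8-C5 and C7-C2 drop to single bonds.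

From the structures one would expect the acetyl group to move through a bridged transition state, with C3 partly bonded to the old and the new ring carbon. The forecaster reasoned that C3 would be electron-poor, that the ring would push electron density into it, and that the three ring carbons outside the bridge would behave like an allyl fragment with a share of positive charge. For the shift towards the group, the forecaster expected that fragment to be C5, C7 and C2, with the methoxy group on a terminus where an oxygen lone pair would spread the charge. For the shift to the remote carbon, the forecaster expected the fragment to be C7, C5 and C8, with the methoxy group on the central carbon where it would have little to stabilise. The forecaster expected that the shift towards the group would have the lower barrier.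

Now the energies. Barriers are counted from the reactant at its lowest located minimum; unless something else is named they are given in electronic energy, in the gas phase, at ωB97M-V/def2-TZVP//B3LYP-D3(BJ)/def2-SVP. The blind forecast that the shift towards the group path would have the lower barrier does not hold: the barrier in electronic energy above the reactant at its lowest located minimum at ωB97M-V/def2-TZVP//B3LYP-D3(BJ)/def2-SVP in the gas phase on the shift to the remote carbon path, 24.4 kcal/mol, and that on the shift towards the group path, 25.1 kcal/mol, are about the same. The barrier in electronic energy above the reactant at its lowest located minimum at ωB97M-V/def2-TZVP//B3LYP-D3(BJ)/def2-SVP in the gas phase of the shift towards the group path and that of the shift to the remote carbon path lie 0.7 kcal/mol apart, which counts as about the same, and the shift to the remote carbon path and the shift towards the group path lie too close to name a winner.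

Next, the two products. For `COC1=C[C@@H](C(C)=O)C(C)=C1`, the calculation has a reaction energy on the shift to the remote carbon path of -2.5 kcal/mol in electronic energy between the separate, relaxed molecules of the two sides at ωB97M-V/def2-TZVP//B3LYP-D3(BJ)/def2-SVP in the gas phase. For `COC1=CC=C(C)[C@H]1C(C)=O`, the counterpart is a reaction energy on the shift towards the group path of -1.5 kcal/mol in electronic energy between the separate, relaxed molecules of the two sides at ωB97M-V/def2-TZVP//B3LYP-D3(BJ)/def2-SVP in the gas phase.

What do the transition states look like? By bond order is meant the Wiberg bond order in the IAO basis, by charge the IAO charge, at B3LYP-D3(BJ)/def2-SVP. The transition state is central in both paths. Turning to the new bonds, C3-C2 has made 42% of its change in bond order at the transition state of the shift to the remote carbon path, while C3-C8 has made 50% of its change in bond order at the transition state of the shift towards the group path. On the second route, C3-C8 and C3-C9 are about equally far along at the transition state of the shift towards the group path. The two paths are about the same in the share of its change in bond order that C3-C9 has made, the charge on C3 and the charge on C9, all at the transition state. The ring carbon that receives the acetyl group differs between the routes, and the computed structures have C2 with a charge of -0.14 e at the transition state of the shift to the remote carbon path and C8 with a charge of -0.22 e at the transition state of the shift towards the group path.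

One more pair of barriers remains, from the method that supplied the geometries. The barrier in electronic energy above the reactant at its lowest located minimum at B3LYP-D3(BJ)/def2-SVP in the gas phase on the shift to the remote carbon path, 21.4 kcal/mol, and that on the shift towards the group path, 21.4 kcal/mol, are about the same.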